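`C[CH:5](C)[C@H:7](N)[CH2:2][O:1]O`

A: Four bonds are involved. C5-C2 forms and C7-O1 forms; C7-C5 breaks and C2-O1 breaks. The starting structure is `C[CH:5](C)[C@H:7](N)[CH2:2][O:1]O`, and the outcome is `C[CH:5](C)[CH2:2][C@H:7](N)[O:1]O`.

B: Let me read the connectivity. C7 carries the amino group and is bonded to C5, the carbon with the two methyl groups, and to C2, the methylene carbon. C2 holds O1, the inner oxygen of the hydroperoxy group.

A: Yes. In the product the isopropyl carbon C5 sits on C2, and O1 sits on C7. The two substituents on the neighbouring carbons C7 and C2 trade places, while the link between C7 and C2 is drawn the same on both sides.

B: So the reacting atoms C5, C7, O1 and C2 make a ring of four atoms at the transition state. My questions: where on the path does the transition state lie, how high is it, and do the four bonds change in some order?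

A: Two conventions before any value. For bonding, bond orders are Wiberg bond orders in the IAO basis. For energies, unless something else is named, an energy here is an electronic energy at B3LYP-D3(BJ)/def2-SVP in the gas phase, and a barrier is counted from the minimum at the reactant end of the path.

B: Then start at the reactant end. Where do the four atom pairs stand there, the two bonded ones and the two that are still apart?

A: In the calculation, at 3% of the stretch of the path in which the bonds change the electronic energy at B3LYP-D3(BJ)/def2-SVP in the gas phase is 30.9 kcal/mol above the minimum at the reactant end of the path, with C5-C2 at 2.47 Å (bond order 0.02), C7-O1 at 2.50 Å (0.03), C7-C5 at 1.90 Å (0.80), C2-O1 at 1.46 Å (0.91).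

B: Now to the top. Where is it?

A: On the computed path, the transition state lies at 41% of the stretch of the path in which the bonds change. By a second measure, judged by how far the bond changes have come, the transition state is central.

B: And the height?

A: The optimised saddle point corresponds to an 85.0 kcal/mol barrier in electronic energy above the minimum at the reactant end of the path at B3LYP-D3(BJ)/def2-SVP in the gas phase. On the same geometries, the second method yields a 90.8 kcal/mol barrier in electronic energy above the minimum at the reactant end of the path at ωB97M-V/def2-TZVP//B3LYP-D3(BJ)/def2-SVP in the gas phase.

B: What I want to look at next is the molecule just past the top. The isopropyl carbon C5 lies between its old partner and its new one, and so does O1. What are the four distances and bond orders there?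

A: Just beyond the saddle point, at 49% of the stretch of the path in which the bonds change the electronic energy at B3LYP-D3(BJ)/def2-SVP in the gas phase is 79.6 kcal/mol above the minimum at the reactant end of the path, with C5-C2 at 1.96 Å (bond order 0.62), C7-O1 at 2.34 Å (0.22), C7-C5 at 2.39 Å (0.10), C2-O1 at 2.15 Å (0.13).

B: That leaves the sequence. O1 has to let go of C2 and attach to C7. Which of these two events on oxygen comes earlier?

A: The bond orders along the path settle that: along the path C2-O1 changes before C7-O1.

B: And the carbon that receives the oxygen? C7 has to give up C5 and take on O1.

A: For that pair, along the path C7-C5 changes before C7-O1.

B: Does any of this split the path into separate parts, with a resting place between them?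

A: As computed, the path has a single stage.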